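Note to self: read the drawing first. In `COc1cccc(-[c:8]2[n:4][s:3][c:1](=O)[o:7]2)c1>>COc1cccc([C:8]#[N+:4][S-:3])c1.O=[C:1]=[O:7]`, C8 carries an aryl group, a benzene ring with a methoxy group meta to the point of attachment, and has N4 and O7 as its ring neighbours. C1, the other carbon of the heterocycle, carries an exocyclic carbonyl oxygen and lies between S3 and O7. S3 is bonded to N4 on its other side, and neither of these two atoms bears a substituent. The heterocycle is a five-membered ring of one sulfur, one nitrogen, one oxygen and two carbons. One molecule goes in and two come out. C8-O7 breaks and S3-C1 breaks, which opens the ring at two places and releases C1 with its two oxygens as carbon dioxide, in which C1-O7 rises to a double bond. The other fragment is an open chain: C8 now bears a triple bond to N4, N4 carries a formal positive charge, and S3, with N4 as its one partner, carries a formal negative charge.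

30 reactions that we have computed ourselves make up a card (the numbers of one class's reactions, counted together) of this reaction's class: each is, as drawn, a loss of carbon dioxide from a 1,3,4-oxathiazol-2-one to a nitrile sulfide; these reactions all start from a 1,3,4-oxathiazol-2-one with an aryl, hetaryl, alkyl or substituted alkyl group at position 5. Measured from the minimum at the reactant end of the path, every barrier here is an electronic energy at ωB97M-V/def2-TZVP//B3LYP-D3(BJ)/def2-SVP in the gas phase. 42.1 kcal/mol is the card's median barrier, and 38.6 kcal/mol to 43.3 kcal/mol holds eight of ten of its barriers. As an estimate for a member left out, the median of the others has a mean absolute error of 1.7 kcal/mol; for 70% of the members it lies within two kcal/mol. Left out in its turn, this reaction is given 42.1 kcal/mol. The barrier that the calculation finds for this reaction is 40.6 kcal/mol. Among the card's barriers this one lies inside the span that holds eight of ten. The estimate missed by 1.5 kcal/mol, too high; that is about as large as the card's mean error of 1.7 kcal/mol. At the saddle point, C8-O7: between 2.01 Å and 2.05 Å in eight of ten of the card's reactions, 2.04 Å by the card's estimate, 2.06 Å in the calculation; S3-C1: between 2.18 Å and 2.25 Å in eight of ten of the card's reactions, 2.21 Å by the card's estimate, 2.17 Å in the calculation.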